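`CC[C@@:9]1(c2ccc(C(C)=O)cc2)[CH2:4][C:2](=O)[O:3]1`

Two bonds have to break, C4-C2 and C9-O3, and both belong to the reactant of `CC[C@@:9]1(c2ccc(C(C)=O)cc2)[CH2:4][C:2](=O)[O:3]1>>CC[C:9](c1ccc(C(C)=O)cc1)=[CH2:4].O=[C:2]=[O:3]`. The step drawn here, read from left to right, is a loss of carbon dioxide from a beta-lactone ([2+2] cycloreversion to an alkene). The reactant holds a four-membered ring of C9, C4, C2 and O3, in which C2 is a carbonyl carbon, bonded to O3, to C4 and, by a double bond, to an exocyclic oxygen. C4 is a methylene carbon, carrying two hydrogens and bonded to C2 and C9. C9 carries no hydrogen: beyond its ring partners O3 and C4, it bears an ethyl group and a benzene ring, and that benzene ring has an acetyl group para to C9. C9 is the one stereocentre of the reactant as drawn. No atom on either side of the reaction carries a formal charge. With C4-C2 broken, C9 is the one remaining carbon partner of C4, and C4-C9 rises to a double bond. With C9-O3 broken, O3 is bonded to C2 alone, and O3-C2 rises to a double bond. The products are two molecules. One is carbon dioxide, in which C2 carries O3 and the former carbonyl oxygen. The other is an alkene with C4 as its methylene end; C9, its other alkene carbon, is no stereocentre. A barrier is counted from the reactant at its lowest located minimum; the level is B3LYP-D3(BJ)/def2-SVP throughout, and the kind of energy is electronic; every structure stays as optimised in the gas phase; a solvent model changes the energy alone. For this step the calculation gives a barrier of 32.9 kcal/mol in the gas phase and of 26.7 kcal/mol in a conductor-like polarizable continuum model of acetonitrile, and the shift is -6.2 kcal/mol. With 172 steps of this class counted, eight of ten shifts lie from -6.8 kcal/mol to -0.6 kcal/mol, around a median of -4.1 kcal/mol; this step is one of the counted; it lies within that span. Turning to a further step of this class, the estimate of the barrier in the conductor-like model of acetonitrile is the value in the gas phase less 4.1 kcal/mol, the margin being 3.5 kcal/mol, the span's greatest distance from the median; no error of a continuum model is in that margin, only the spread of the shift; with 3.5 kcal/mol of margin on 4.1 kcal/mol, eight cases of ten share the sign of the shift, while its size runs from -6.8 kcal/mol to -0.6 kcal/mol. Worked through for this step, 32.9 kcal/mol less 4.1 kcal/mol equals 28.8 kcal/mol, beside 26.7 kcal/mol computed in the conductor-like model of acetonitrile; the gap, 2.1 kcal/mol, lies inside the margin; had nothing been taken off, 6.2 kcal/mol would lie between the two.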